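The bonds to make and to break can be read off this reaction: `[CH:2]#[N+:4][CH2-:8].C[N:1](C)/[CH:9]=[CH:5]/C=O>>C[N:1](C)[C@H:9]1[CH2:8][N:4]=[CH:2][C@@H:5]1C=O`. The step drawn here, read from left to right, is a 1,3-dipolar cycloaddition of a nitrile ylide to an alkene.

Two new bonds have to be made, C2-C5 and C8-C9, and no bond breaks outright. C5-C9 drops to a single bond. The ylide, `[CH:2]#[N+:4][CH2-:8]`, is a chain of three heavy atoms. C2 at one end bears one hydrogen and is triple-bonded to N4, the atom with the formal positive charge. C8 at the other end is a methylene carbon, single-bonded to N4, and it carries the formal negative charge. The alkene, `C[N:1](C)/[CH:9]=[CH:5]/C=O`, has one hydrogen on each carbon of its double bond. C9 bears the dimethylamino group through N1, and C5 bears the formyl group, which is drawn unchanged on both sides of the reaction. These two groups stand trans across the double bond as drawn. The ylide's hydrogen-bearing end, C2, joins the carbon with the formyl group, and its methylene end, C8, joins the carbon with the dimethylamino group.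

What is new in the product, `C[N:1](C)[C@H:9]1[CH2:8][N:4]=[CH:2][C@@H:5]1C=O`, is a ring of five atoms: C2, N4, C8, C9 and C5. The ylide's triple bond is now a carbon-nitrogen double bond inside that ring, and the formal charges are gone. C5 and C9 are now stereocentres, each with its hydrogen and its original group, and C8 is a ring methylene.

The geometries come from B3LYP-D3(BJ)/def2-SVP; the barriers, electronic energies in the gas phase, count from the separated molecules. This step's barrier reads 16.9 kcal/mol at B3LYP/def2-SVP and 8.4 kcal/mol at B3LYP-D3(BJ)/def2-SVP, a move by -8.5 kcal/mol. Over 102 steps of the class, computed alike, that change has a median of -7.1 kcal/mol; its middle eight tenths run from -8.1 kcal/mol to -6.3 kcal/mol: this step lies under the lower end of that span. Add the class's median to a barrier at B3LYP/def2-SVP: in eight of ten or more of these steps the sum lay within 1.0 kcal/mol of the barrier at B3LYP-D3(BJ)/def2-SVP; on a next step of the class allow for as much. For this step the sum did not come within the allowance: 9.8 kcal/mol, 1.4 kcal/mol from its barrier at B3LYP-D3(BJ)/def2-SVP.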